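Reading the drawing: `FC(F)(F)/[N:1]=[CH:7]/[CH:9]=[CH:8]\[CH3:6]>>FC(F)(F)[NH:1]/[CH:7]=[CH:9]\[CH:8]=[CH2:6]`. N1 carries a trifluoromethyl group and a double bond to C7, which bears one hydrogen and links to C9. The other reacting atom, C6, is a methyl carbon on C8, and H6 is one of its three hydrogens. As drawn, from left to right, this step is a [1,5] sigmatropic shift of hydrogen from a methyl group, cis to the imine carbon and facing the lone pair of nitrogen, to the nitrogen of a 1-azadiene, giving a dienamine. The reactant is an open chain with two double bonds, C7-N1 and C8-C9, joined through the single bond C9-C7. H6-C6 breaks and H6-N1 forms in the same step. C7-N1 drops to a single bond, C8-C9 drops to a single bond, C9-C7 rises to a double bond and C6-C8 rises to a double bond. In the product N1 bears the former H6 and the trifluoromethyl group, and C6 is a terminal methylene carbon bearing two hydrogens. Barriers from the reactant at its lowest located minimum, in electronic energy, in the gas phase, on geometries optimised at B3LYP-D3(BJ)/def2-SVP. This step's barrier is 27.5 kcal/mol at B3LYP-D3(BJ)/def2-SVP and 29.9 kcal/mol at B3LYP-D3(BJ)/def2-TZVP: it moves by +2.4 kcal/mol. The 193 steps of its class computed alike show +1.8 kcal/mol in the median for that change, eight of ten between +1.5 kcal/mol and +2.7 kcal/mol: this step lies inside that span. The class's median added to the barrier at B3LYP-D3(BJ)/def2-SVP estimates the barrier at B3LYP-D3(BJ)/def2-TZVP for a next step computed alike, 0.9 kcal/mol being the allowance: eight of ten or more of the steps counted came within the allowance. Taken as it is, this step's barrier at B3LYP-D3(BJ)/def2-SVP misses the one at B3LYP-D3(BJ)/def2-TZVP by 2.4 kcal/mol; with the median added it reads 29.3 kcal/mol and misses by 0.6 kcal/mol: within the allowance. This step is not among the 193 steps counted.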